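Look at the ring first: `C[Si](C)(C)C[C:5]1=[CH:7][CH2:6][O:3][S@:9](=O)[CH2:1]1`. You have six ring atoms here: C1, C5, C7, C6, O3 and S9. C5 carries the trimethylsilylmethyl group and is double-bonded to C7. C1 is a methylene next to C5, and it is bonded to the sulfur. S9 carries an oxygen outside the ring as well as the ring oxygen O3, and O3 leads on to the methylene C6.

What can this ring do? Here is the step as drawn: `C[Si](C)(C)C[C:5]1=[CH:7][CH2:6][O:3][S@:9](=O)[CH2:1]1>>C[Si](C)(C)C[C:5]([CH:7]=[CH2:6])=[CH2:1].O=[S:9]=[O:3]`. Two bonds break, C1-S9 and C6-O3. C1-C5 rises to a double bond, C7-C6 rises to a double bond, O3-S9 rises to a double bond, and C5-C7 drops to a single bond. You finish with two molecules, the diene `C=CC(=C)C[Si](C)(C)C` and sulfur dioxide, `O=S=O`.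

So where is the fork? The list of bonds gives you none, for both paths change the same bonds. The paths go by name instead, exo and endo. The endo path starts from `C[Si](C)(C)CC1=CCO[S@@](=O)C1`, and the exo path starts from `C[Si](C)(C)CC1=CCO[S@](=O)C1`. Compare the two strings and you find one difference, the drawn configuration at sulfur. The two are mirror images, and the hand drawn is arbitrary, for either enantiomer can take either path. In each path the reacting atoms form a ring of six atoms at the transition state.

What would you forecast from these drawings alone? The forecaster reasoned that the two starting structures would be mirror images at identical energy. It reasoned that any difference between the paths would lie in the transition states. The forecaster thought that the endo shape would give the oxygen on sulfur a weak attraction to the developing diene. The forecaster judged that the sulfur lone pair would then take the position that suits the breaking ring. The forecaster expected that the endo path would have the lower barrier.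

What follows is electronic energy at ωB97M-V/def2-TZVP on geometries from B3LYP-D3(BJ)/def2-SVP in the gas phase wherever nothing else is named, with each barrier counted from the reactant at its lowest located minimum. On the two barriers, the blind forecast that the endo path would have the lower barrier does not hold: the barrier in electronic energy above the reactant at its lowest located minimum at ωB97M-V/def2-TZVP//B3LYP-D3(BJ)/def2-SVP in the gas phase on the exo path, 23.9 kcal/mol, and that on the endo path, 23.5 kcal/mol, are about the same.

Now walk up to the saddle points themselves. By bond order is meant the Wiberg bond order in the IAO basis, at B3LYP-D3(BJ)/def2-SVP. With that meaning fixed, ask how far the two breaking bonds have come at each saddle point. As for the place of the saddle point along each path, the transition state is central in both paths. Next, set the two paths side by side: the two paths are about the same in the mean share of their change in bond order that the two breaking bonds have made, the share of its change in bond order that C1-S9 has made, the share of its change in bond order that C6-O3 has made and the synchronicity, all at the transition state.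

Where does that leave the fork? The barrier in electronic energy above the reactant at its lowest located minimum at ωB97M-V/def2-TZVP//B3LYP-D3(BJ)/def2-SVP in the gas phase of the endo path and that of the exo path lie 0.4 kcal/mol apart, which counts as about the same. For this pair, the endo path and the exo path lie too close to name a winner.

Now look at the far side of the step, where both paths arrive at the same diene and sulfur dioxide. On that side, the reaction energy in electronic energy between the separate, relaxed molecules of the two sides at ωB97M-V/def2-TZVP//B3LYP-D3(BJ)/def2-SVP in the gas phase on the exo path, 11.3 kcal/mol, and that on the endo path, 11.3 kcal/mol, are about the same.

One last question for you: what do the barriers look like on the level used for the geometries? The barrier in electronic energy above the reactant at its lowest located minimum at B3LYP-D3(BJ)/def2-SVP in the gas phase on the exo path, 20.0 kcal/mol, and that on the endo path, 19.5 kcal/mol, are about the same.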